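A: In `CC(C)C[CH2:4][C:2][N:1](C)C>>CC(C)C/[CH:4]=[CH:2]/[N:1](C)C`, the left side has C2 bonded to N1 of a dimethylamino group and to C4, and C2 carries no other substituent. C4 is a methylene carbon that holds H4, a second hydrogen and an isobutyl chain.

B: What has changed on the right side?

A: The former H4 now stands on C2, and C4 keeps its other hydrogen and the isobutyl chain. C2 has gone from two bonded neighbours to three. The C4-H4 bond breaks, the H4-C2 bond forms, and C4-C2 rises to a double bond.

As drawn, from left to right, this step is a 1,2-shift of hydrogen in a singlet carbene.

B: Where do the structures come from?

A: The saddle point and the minima on both sides were optimised at B3LYP-D3(BJ)/def2-SVP. Every other level in this discussion is a single point on those geometries.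

B: Then I have three questions. How high is the barrier at the geometry's own level? What do the other two levels give for this same saddle point? And how far does each of them lie from the first?

A: Start with the convention. The setting, unless another is named: electronic energy, B3LYP-D3(BJ)/def2-SVP, the gas phase, with a barrier measured from the reactant at its lowest located minimum. For the shift of H4 from C4 to C2, the calculation finds a 28.2 kcal/mol barrier at B3LYP-D3(BJ)/def2-SVP in the gas phase, in electronic energy, above the reactant at its lowest located minimum.

B: And at M06-2X/6-31G(d)?

A: On those same geometries, the calculation comes to a 30.5 kcal/mol barrier at M06-2X/6-31G(d)//B3LYP-D3(BJ)/def2-SVP in the gas phase, in electronic energy, above the reactant at its lowest located minimum.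

B: And at M06-2X/6-311+G(d,p)?

A: There the saddle point stands at a 29.6 kcal/mol barrier at M06-2X/6-311+G(d,p)//B3LYP-D3(BJ)/def2-SVP in the gas phase, in electronic energy, above the reactant at its lowest located minimum.

B: What lies between the two ends of the step, the carbene on the left and the product with its C4-C2 double bond on the right?

A: The geometry's own level has a reaction energy of -35.4 kcal/mol at B3LYP-D3(BJ)/def2-SVP in the gas phase, in electronic energy, between the reactant and the product, each at its lowest located minimum. The first of the other two levels brings a reaction energy of -34.5 kcal/mol at M06-2X/6-31G(d)//B3LYP-D3(BJ)/def2-SVP in the gas phase, in electronic energy, between the reactant and the product, each at its lowest located minimum. The second of them brings a reaction energy of -33.0 kcal/mol at M06-2X/6-311+G(d,p)//B3LYP-D3(BJ)/def2-SVP in the gas phase, in electronic energy, between the reactant and the product, each at its lowest located minimum.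

B: Back to the barrier, then. How far does each of the other two levels lie from the geometry's own level, taken in the same sequence?

A: In electronic energy in the gas phase, the change from B3LYP-D3(BJ)/def2-SVP to M06-2X/6-31G(d)//B3LYP-D3(BJ)/def2-SVP raises the barrier, counted from the reactant at its lowest located minimum, by 2.3 kcal/mol.

B: And the second?

A: In electronic energy in the gas phase, the change from B3LYP-D3(BJ)/def2-SVP to M06-2X/6-311+G(d,p)//B3LYP-D3(BJ)/def2-SVP raises the barrier, counted from the reactant at its lowest located minimum, by 1.4 kcal/mol.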